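The bonds to be made and broken can be read off the drawn step `C=[C:3]1C(=O)[NH:4][C:2]1=[CH2:9]>>C=[C:3]1C(=O)[NH+:4]=[C-:2][CH2:9]1`: C3-C9 forms and C2-C3 breaks. Its class: steps of two public data sets, computed anew, in which bonds between the same elements form, break and change their order in the same pattern. The reactant `[CH2:9]=[C:2]1[NH:4]C(=O)[C:3]1=C` is built on a four-membered ring, which runs from C2 to C3, on to an unlabelled carbonyl carbon, then to N4 and back to C2. N4 carries one hydrogen and stands between C2 and the carbonyl carbon, and this makes the ring a cyclic amide. C2 and C3 are ring neighbours, and each carries an exocyclic double bond to a terminal methylene carbon. On C2 that carbon is C9; on C3 it is an unlabelled one. C2 bears no hydrogen, and neither does C3, whose remaining ring neighbour is the carbonyl carbon. The bond that breaks, C2-C3, is the ring bond between the two carbons that carry these double bonds. The bond that forms, C3-C9, joins C3 to the methylene end on C2. In the same step C2-C9 drops to a single bond and N4-C2 rises to a double bond. At the saddle point C2, C3 and C9 form a three-membered ring, and N4-C2 lies outside it. The product `C=[C:3]1[CH2:9][C-:2]=[NH+:4]C1=O` has a five-membered ring, in which C9 is a new ring member, a methylene carbon between C2 and C3. C2 now has N4 and C9 as its two neighbours and bears a formal negative charge, while N4 bears a formal positive charge and still carries its hydrogen. Counted from the minimum at the reactant end of the path: electronic energies, gas phase, geometries from B3LYP-D3(BJ)/def2-SVP throughout. This step's barrier reads 74.0 kcal/mol at M06-2X/def2-TZVP and 74.1 kcal/mol at ωB97M-V/def2-TZVP, a move by +0.1 kcal/mol. Over 116 steps of the class, computed alike, that change has a median of -0.3 kcal/mol; its middle eight tenths run from -1.1 kcal/mol to +0.6 kcal/mol: this step lies inside that span. Between M06-2X/def2-TZVP and ωB97M-V/def2-TZVP the class's median move is small, -0.3 kcal/mol: on a next step of this class computed alike it is the allowance that counts: 0.9 kcal/mol around the barrier at M06-2X/def2-TZVP with the median added, as in eight of ten or more of these steps. For this step too the sum came within the allowance: 73.7 kcal/mol, 0.4 kcal/mol from its barrier at ωB97M-V/def2-TZVP; taken as it is, the barrier at M06-2X/def2-TZVP misses that at ωB97M-V/def2-TZVP by 0.1 kcal/mol; this step is one of the 116 steps counted.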